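Start with the groups that sit on the reacting atoms, and read them off the reaction as you see it drawn: `CC/[CH:6]=[CH:7]/[C:2](C)=[CH2:3].N#C[C:9]#[CH:1]>>CC[C@H:6]1[CH:7]=[C:2](C)[CH2:3][CH:1]=[C:9]1C#N`. The step drawn here, read from left to right, is a Diels-Alder reaction with an alkyne as the dienophile. What is the molecule on the left? It is an open-chain diene with four carbons in a row, C3, C2, C7 and C6, where C3-C2 and C7-C6 are double bonds and C2-C7 is a single bond. C3 is a methylene end with two hydrogens. Its neighbour C2 carries a methyl group. C7 carries one hydrogen, and C6, at the other end, carries one hydrogen and an ethyl group. And the second molecule? It is an alkyne with the triple bond C1-C9. C1 is the terminal carbon and bears one hydrogen, while C9 bears the cyano group. Which atoms meet? Two bonds form: C3-C1 joins the methylene end to the terminal alkyne carbon, and C6-C9 joins the ethyl-bearing carbon to the cyano-bearing carbon. Within the diene, C3-C2 drops to a single bond, C7-C6 drops to a single bond, and C2-C7 rises to a double bond. C1-C9 is a triple bond in the alkyne and a double bond in the product. At the saddle point, the reacting atoms form a ring of six atoms. What is new in the product? It has a six-membered carbon ring, in which C3 is a methylene group and C6 is a stereocentre bearing its hydrogen and the ethyl group. C2 keeps the methyl group and C9 keeps the cyano group, each now on a ring double bond. Counted from the separated molecules: electronic energies, gas phase, geometries from B3LYP-D3(BJ)/def2-SVP throughout. This step's barrier reads 17.8 kcal/mol at M06-2X/def2-TZVP and 18.3 kcal/mol at ωB97M-V/def2-TZVP, a move by +0.5 kcal/mol. In its class, 78 steps computed alike, the same change comes to +0.1 kcal/mol in the median and to between -0.5 kcal/mol and +0.7 kcal/mol in eight of ten: this step lies inside that span. Between M06-2X/def2-TZVP and ωB97M-V/def2-TZVP the class's median move is small, +0.1 kcal/mol: on a next step of this class computed alike it is the allowance that counts: 0.6 kcal/mol around the barrier at M06-2X/def2-TZVP with the median added, as in eight of ten or more of these steps. On this step itself 17.8 kcal/mol with the median added gives 17.9 kcal/mol, 0.4 kcal/mol from the 18.3 kcal/mol at ωB97M-V/def2-TZVP: within that allowance; with nothing added the two barriers lie 0.5 kcal/mol apart; this step is one of the 78 steps counted.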